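`[H]/N=[CH:8]/[C:2](=[O:3])[C:9](N)=[C:1](N)[NH2:6]`

At the saddle point the reacting atoms C1, C9, C2 and C8 form a ring of four atoms, and all the drawn changes of this step happen within it or at its edge. The reactant `[H]/N=[CH:8]/[C:2](=[O:3])[C:9](N)=[C:1](N)[NH2:6]` carries the imine carbon C8 on the carbonyl carbon C2. C2 is joined to C9, and C9 is drawn with a double bond to C1, which bears two amino groups, one of them with N6. In the product `[H]/N=[CH:8]/[C:1](N)([C:9](N)=[C:2]=[O:3])[NH2:6]` the imine carbon sits on C1. The step is therefore a shift of the imine group along the chain of three carbons: C2-C8 breaks and C1-C8 forms. C1 ends with four single bonds, so C9-C1 drops to a single bond. C2, left with two neighbours, is drawn in the product as the central carbon of a ketene unit, so C2-C9 rises to a double bond. The whole change is written `[H]/N=[CH:8]/[C:2](=[O:3])[C:9](N)=[C:1](N)[NH2:6]>>[H]/N=[CH:8]/[C:1](N)([C:9](N)=[C:2]=[O:3])[NH2:6]`.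

Two questions are open. How high is the climb to this four-membered arrangement, and how much does the answer move when the same structures are evaluated with another level of theory? For the energies, the level is B3LYP-D3(BJ)/def2-SVP in the gas phase and the energies are given in electronic energy, unless something else is named; a barrier is counted from the minimum at the reactant end of the path. The calculation gives a 72.5 kcal/mol barrier in electronic energy above the minimum at the reactant end of the path at B3LYP-D3(BJ)/def2-SVP in the gas phase. The product minimum is reached with a 36.2 kcal/mol reaction energy in electronic energy between the minima at the two ends of the path at B3LYP-D3(BJ)/def2-SVP in the gas phase.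

The next level in line has the same name apart from the dispersion term. Here the calculation gives a 73.0 kcal/mol barrier in electronic energy above the minimum at the reactant end of the path at B3LYP/def2-SVP//B3LYP-D3(BJ)/def2-SVP in the gas phase, and set against B3LYP-D3(BJ)/def2-SVP, B3LYP/def2-SVP//B3LYP-D3(BJ)/def2-SVP moves the barrier, counted from the minimum at the reactant end of the path, by 0.6 kcal/mol, which counts as about the same, both in electronic energy in the gas phase. For the two ends of the path it yields a 36.9 kcal/mol reaction energy in electronic energy between the minima at the two ends of the path at B3LYP/def2-SVP//B3LYP-D3(BJ)/def2-SVP in the gas phase.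

The third level differs in both parts of its name. What does it make of the barrier and of the product? The calculation gives a 69.5 kcal/mol barrier in electronic energy above the minimum at the reactant end of the path at M06-2X/def2-TZVP//B3LYP-D3(BJ)/def2-SVP in the gas phase. For the product side it gives a 27.1 kcal/mol reaction energy in electronic energy between the minima at the two ends of the path at M06-2X/def2-TZVP//B3LYP-D3(BJ)/def2-SVP in the gas phase. As for the barrier, set against B3LYP-D3(BJ)/def2-SVP, M06-2X/def2-TZVP//B3LYP-D3(BJ)/def2-SVP lowers the barrier, counted from the minimum at the reactant end of the path, by 3.0 kcal/mol, both in electronic energy in the gas phase.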